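Start at the reactant end of the path, before any bond has started to change, with the reaction as drawn: `C[N:4]([SiH3:1])[C:5](c1ccc([N+](=O)[O-])cc1)=[O:3]>>C/[N:4]=[C:5](\c1ccc([N+](=O)[O-])cc1)[O:3][SiH3:1]`. As drawn, from left to right, this step is a 1,3-shift of a silyl group from nitrogen to oxygen.

The left-hand molecule, `C[N:4]([SiH3:1])[C:5](c1ccc([N+](=O)[O-])cc1)=[O:3]`, is an amide whose nitrogen carries a silyl group. N4 holds three neighbours: a methyl group, the silicon Si1 and the carbonyl carbon C5. Si1 bears three hydrogens and has N4 as its one other neighbour. C5 is double-bonded to the oxygen O3 and also carries a benzene ring. That ring has six carbons and holds a nitro group at the position para to C5. O3 has C5 as its only neighbour at this end of the path. Reading along the chain, Si1 is bonded to N4, N4 to C5, and C5 to O3, so the silicon and the oxygen are separated by the two atoms of the amide link.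

The right-hand molecule, `C/[N:4]=[C:5](\c1ccc([N+](=O)[O-])cc1)[O:3][SiH3:1]`, is built from the same atoms, with the silyl group now on oxygen. O3 there holds two single bonds, one to Si1 and one to C5. N4 holds a double bond to C5 and a single bond to its methyl group, and it has no other neighbour. C5 holds N4, O3 and the benzene ring.

Four bonds change between the two ends. Si1-O3 forms. Si1-N4 breaks. N4-C5 rises to a double bond. C5-O3 drops to a single bond. One bond therefore forms and one breaks, while the other two change in order. The groups at the reacting atoms stay where they are drawn: the three hydrogens on Si1, the methyl group on N4 and the benzene ring on C5, with its nitro group at the para position in both structures. O3 bears no group of its own on the left, and on the right it bears only the silyl group that has arrived from N4.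

Energies are electronic, at B3LYP-D3(BJ)/def2-SVP in the gas phase, counted from the minimum at the reactant end of the path; how far a bond has come means the share made of its change in Wiberg bond order between the path's two ends. The barrier comes to 12.6 kcal/mol, the reaction energy to +4.6 kcal/mol. At the saddle point Si1-O3 measures 1.93 Å (bond order 0.45) and Si1-N4 measures 2.02 Å (bond order 0.46). On the mean the two forming and breaking bonds have come 52% of their way at the saddle point; the 120 steps of its class computed alike show a median of 51%, eight of ten between 48% and 55%: this step lies inside that span. Of these steps the half with a reaction energy of +4.6 kcal/mol or under has its saddle points at a median of 49%, the other half at 52%: 3 points apart, the less uphill half the less far along, but step by step the tie is weak (a correlation of +0.49 between reaction energy and progress; under +0.50): in this class the two halves do not part clearly; this step is of the less uphill half. The 159 classes computed alike, cut in three by their median reaction energies: in the most downhill third (-108.0 kcal/mol to -34.6 kcal/mol) the classes' saddle points lie at a median of 26%, in the middle third at 39%, in the third at the uphill end (-9.5 kcal/mol to +38.3 kcal/mol) at 51%; this step's class, at +4.6 kcal/mol, is of the last third; for related steps textbooks know this direction, the more downhill the earlier the saddle point, as the Hammond postulate. In this step's class the bonds have come within 4 points of the class's median in eight of ten or more of the steps: so much to allow for on a next step of the class.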